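`CC(=O)/[C:10](=[CH:2]/[CH-:1][N+:9](C)=[CH2:3])[CH3:7]`

I start at one position: C10, and the group it carries. Nine groups are tried there: acetyl, nitro, trifluoromethyl, chloro, pentafluorophenyl, phenyl, fluoro, 4-bromophenyl and 4-nitrophenyl. Everything else stays put. I need one drawing to work from, and I take the acetyl member: `CC(=O)/[C:10](=[CH:2]/[CH-:1][N+:9](C)=[CH2:3])[CH3:7]>>CC(=O)[C:10](/[CH:2]=[CH:1]\[N:9](C)[CH3:3])=[CH2:7]`.

I read the reactant along its chain. C7 is a methyl carbon on C10. C10 is double-bonded to C2. C2 is joined to C1, which bears the formal negative charge. C1 is joined to N9, which bears the formal positive charge, holds a methyl group and is double-bonded to the methylene carbon C3. The charges sit side by side, then, and one hydrogen has a job to do.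

H7 starts on C7 and ends on C3. H7-C7 breaks. H7-C3 forms. The rest of the chain rearranges with it. C7-C10 rises to a double bond. C10-C2 drops to a single bond. C2-C1 rises to a double bond. N9-C3 drops to a single bond. The product is `C=C(/C=C\N(C)C)C(C)=O`, with both formal charges gone. I check another member, `C=[N+](C)[CH-]/C=C(\C)[N+](=O)[O-]`, and find the same chain.

So where does the varied group sit? It sits on C10, directly bonded to C7, the carbon that gives up H7. C3, the carbon that takes H7, lies at the other end of the chain, beyond N9.

Now I sort the groups by the atom bonded to C10. The fluoro and chloro members put a halogen there. The nitro member puts a nitrogen there, with a formal positive charge of its own. The other six put a carbon there. Two of these are the acetyl and trifluoromethyl groups. Four are six-membered rings: phenyl, 4-bromophenyl, 4-nitrophenyl and pentafluorophenyl. In the 4-bromophenyl and 4-nitrophenyl rings the extra group stands on the ring carbon opposite the one bonded to C10. In the pentafluorophenyl ring every other ring position bears fluorine.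

That gives me my questions. How high is each barrier? And which other quantity moves along with it?

I fix the convention before any energy: unless something else is named, an energy here is an electronic energy at ωB97M-V/def2-TZVP on geometries from B3LYP-D3(BJ)/def2-SVP in the gas phase and a barrier is counted from the minimum at the reactant end of the path.

I begin with two groups from different sorts. The barrier in electronic energy above the minimum at the reactant end of the path at ωB97M-V/def2-TZVP//B3LYP-D3(BJ)/def2-SVP in the gas phase for the acetyl member, 6.8 kcal/mol, and that for the nitro member, 7.0 kcal/mol, are about the same.

Next I pair two more. The barrier in electronic energy above the minimum at the reactant end of the path at ωB97M-V/def2-TZVP//B3LYP-D3(BJ)/def2-SVP in the gas phase for the trifluoromethyl member, 7.0 kcal/mol, and that for the chloro member, 6.0 kcal/mol, are about the same.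

Now two of the rings. The barrier in electronic energy above the minimum at the reactant end of the path at ωB97M-V/def2-TZVP//B3LYP-D3(BJ)/def2-SVP in the gas phase for the pentafluorophenyl member, 5.7 kcal/mol, and that for the phenyl member, 5.2 kcal/mol, are about the same.

The other halogen goes beside a ring that carries one. The barrier in electronic energy above the minimum at the reactant end of the path at ωB97M-V/def2-TZVP//B3LYP-D3(BJ)/def2-SVP in the gas phase for the 4-bromophenyl member, 5.1 kcal/mol, is lower than that for the fluoro member, 6.2 kcal/mol.

One group remains, and for it the calculation gives a barrier for the 4-nitrophenyl member of 5.2 kcal/mol in electronic energy above the minimum at the reactant end of the path at ωB97M-V/def2-TZVP//B3LYP-D3(BJ)/def2-SVP in the gas phase.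

All nine lie within a range of 1.9 kcal/mol between the lowest and the highest value of the barrier in electronic energy above the minimum at the reactant end of the path at ωB97M-V/def2-TZVP//B3LYP-D3(BJ)/def2-SVP in the gas phase in the series.

I turn to the moving hydrogen, and I fix one more convention: bond orders are Wiberg bond orders in the IAO basis and charges are IAO charges, at B3LYP-D3(BJ)/def2-SVP.

Where on the path does the saddle point stand? The transition state is early in all nine members.

Which has come further, H7-C7 or H7-C3? I take the acetyl member again. At the transition state of the acetyl member, H7-C7 and H7-C3 are about equally far along.

I want the distances themselves. The optimised structure has 1.46 Å for H7-C3 and 1.30 Å for H7-C7 at the transition state of the acetyl member.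

I go to a halogen next, and the geometry there has 1.54 Å for H7-C3 and 1.28 Å for H7-C7 at the transition state of the fluoro member.

A ring group is my third look: H7-C7 at the transition state of the phenyl member, 1.28 Å, is shorter than H7-C3, 1.51 Å.

What about the charge on C7, the carbon next to the varied group? I compare four members at the saddle point. The calculation places -0.42 e on C7 at the transition state of the fluoro member and -0.39 e on C7 at the transition state of the chloro member.

Among the carbon-bonded groups I read -0.37 e on C7 at the transition state of the phenyl member and -0.34 e on C7 at the transition state of the acetyl member.

Now the two ends of each path. I begin with a reaction energy of -20.1 kcal/mol in electronic energy between the minima at the two ends of the path at ωB97M-V/def2-TZVP//B3LYP-D3(BJ)/def2-SVP in the gas phase for the acetyl member.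

Beside it stands a reaction energy of -19.9 kcal/mol in electronic energy between the minima at the two ends of the path at ωB97M-V/def2-TZVP//B3LYP-D3(BJ)/def2-SVP in the gas phase for the nitro member.

Then comes a reaction energy of -23.4 kcal/mol in electronic energy between the minima at the two ends of the path at ωB97M-V/def2-TZVP//B3LYP-D3(BJ)/def2-SVP in the gas phase for the trifluoromethyl member.

The halogens give a reaction energy of -26.0 kcal/mol in electronic energy between the minima at the two ends of the path at ωB97M-V/def2-TZVP//B3LYP-D3(BJ)/def2-SVP in the gas phase for the chloro member and a reaction energy of -27.1 kcal/mol in electronic energy between the minima at the two ends of the path at ωB97M-V/def2-TZVP//B3LYP-D3(BJ)/def2-SVP in the gas phase for the fluoro member.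

Among the rings I find a reaction energy of -24.3 kcal/mol in electronic energy between the minima at the two ends of the path at ωB97M-V/def2-TZVP//B3LYP-D3(BJ)/def2-SVP in the gas phase for the pentafluorophenyl member and a reaction energy of -25.0 kcal/mol in electronic energy between the minima at the two ends of the path at ωB97M-V/def2-TZVP//B3LYP-D3(BJ)/def2-SVP in the gas phase for the 4-nitrophenyl member.

The last two are a reaction energy of -25.7 kcal/mol in electronic energy between the minima at the two ends of the path at ωB97M-V/def2-TZVP//B3LYP-D3(BJ)/def2-SVP in the gas phase for the 4-bromophenyl member and a reaction energy of -25.8 kcal/mol in electronic energy between the minima at the two ends of the path at ωB97M-V/def2-TZVP//B3LYP-D3(BJ)/def2-SVP in the gas phase for the phenyl member.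

Does the reaction energy go along with the barrier here?

Among the nine members, in eleven of the twelve pairs that differ in both, the lower barrier in electronic energy above the minimum at the reactant end of the path at ωB97M-V/def2-TZVP//B3LYP-D3(BJ)/def2-SVP in the gas phase goes with the lower reaction energy between the minima at the two ends of the path, in the other one with the higher; in one further pair the barrier differs though the reaction energy does not.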